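Of the four bonds drawn as changing in this step, which have moved at the saddle point, and what does reaching it cost? The reaction as drawn is `CC(=O)C[Se:2]CC(C)=O.C[C:6](=[O:1])[O:3][OH:8]>>CC(=O)C[Se:2](CC(C)=O)=[O:8].C[C:6]([OH:1])=[O:3]`. As drawn, from left to right, this step is an oxidation of a selenide to the selenoxide by a peracid. Partner A is `CC(=O)C[Se:2]CC(C)=O`, which bears Se2, and partner B is `C[C:6](=[O:1])[O:3][OH:8]`, which bears O1, O3, C6, O8 and H8.

Start with the atoms. Se2 carries two methylene carbons, and each of these is joined to a ketone carbonyl group. O8 is bonded to O3 and to H8, and O3 is bonded to C6, which also carries O1 and a methyl group. Comparing the two sides, Se2-O8 forms and H8-O1 forms, while O8-H8 breaks and O8-O3 breaks. H8 therefore ends on O1, an atom of the molecule it starts in. Does H8 leave O8 while O8 is reaching selenium? Does the path pass through an intermediate, or over one saddle point?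

What do the lengths say? The path starts from O8-H8 measuring 0.99 Å at the reactant end of the path and O8-O3 measuring 1.43 Å. Its other end has Se2-O8 measuring 1.67 Å at the product end of the path and H8-O1 measuring 1.01 Å. The saddle point between them has Se2-O8 at 2.35 Å and H8-O1 at 1.73 Å and O8-H8 at 1.00 Å and O8-O3 at 1.76 Å at the transition state.

How far has each bond come? For that question, the charges are IAO charges and the bond orders are of Wiberg's kind, in the IAO basis, at B3LYP-D3(BJ)/def2-SVP. Se2-O8 stands at 31% of its change in bond order at the transition state, and H8-O1 stands at 12% of its change in bond order. O8-O3 stands at 40% of its change in bond order, and O8-H8 stands at 2% of its change in bond order. What of C6, where the drawing moves the double bond from O1 to O3? The saddle point has a bond order of 1.26 for O3-C6 and a bond order of 1.64 for C6-O1.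

In what order do the bonds move? Along the path H8-O1 lags behind Se2-O8, and along the path O8-H8 lags behind O8-O3. Along the path H8-O1 and O8-H8 change together, and along the path the bonds change in one stage. Where between the two ends does the saddle point lie? The four forming and breaking bonds have made 21% of their change in bond order on average at the transition state, and the transition state is early.

Which partner gives electrons? The gap from the HOMO of partner B to the LUMO of partner A at B3LYP-D3(BJ)/def2-SVP, 6.7 eV, is larger than the gap from the HOMO of partner A to the LUMO of partner B at B3LYP-D3(BJ)/def2-SVP, 5.7 eV. Partner A has given up 0.37 e of charge at the transition state.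

The cost comes next. Here the level is M06-2X/def2-TZVP//B3LYP-D3(BJ)/def2-SVP in the gas phase, energies are told in electronic energy and a barrier is measured from the complex of the two partners, save where something else is named. How high is the saddle point, and how much of that height hangs on the method? Keeping the structures of the saddle point and of the minima on both sides as B3LYP-D3(BJ)/def2-SVP gave them, the barrier in electronic energy above the complex of the two partners in the gas phase is 10.3 kcal/mol at B3LYP-D3(BJ)/def2-SVP, 21.6 kcal/mol at M06-2X/6-31G(d), 12.4 kcal/mol at PBE0-D3(BJ)/def2-TZVP, 18.7 kcal/mol at ωB97X-D/def2-SVP and 21.3 kcal/mol at M06-2X/def2-TZVP. Where does the step end? The calculation closes it with a reaction energy that comes to -41.8 kcal/mol in electronic energy between the minima at the two ends of the path at M06-2X/def2-TZVP//B3LYP-D3(BJ)/def2-SVP in the gas phase. M06-2X/def2-TZVP puts the barriers of this class too high, and here B3LYP-D3(BJ)/def2-SVP happens to be the better guide: in the gas phase it gives this step an electronic barrier of 10.3 kcal/mol above the complex of the two partners.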